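Bonds to make and break in `CCOC[CH2:7][C:8](=O)[CH:1]=[N+:6]=[N-:2]>>CCOC[CH2:7][CH:1]=[C:8]=O.[N:6]#[N:2]`: C7-C1 has to be made, C7-C8 and C1-N6 have to be broken. The step drawn here, read from left to right, is a Wolff rearrangement.

The reactant is `CCOC[CH2:7][C:8](=O)[CH:1]=[N+:6]=[N-:2]`, a diazo ketone: one open chain, neutral overall, with no ring. Reading from the ethyl end, there is an ethyl group on an ether oxygen, then a methylene carbon, then the methylene carbon C7, then the carbonyl carbon C8, then C1, then the two nitrogens. C7 bears two hydrogens, the methylene carbon on the ether side, and C8. C8 bears the carbonyl oxygen, C7 and C1, and it has no hydrogen. C1 bears one hydrogen, C8, and the diazo unit through N6. In that unit N6 carries the formal plus charge and the terminal N2 carries the formal minus charge, with C1-N6 and N6-N2 both drawn double.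

Now the changes. C7 moves its attachment from C8 to C1: C7-C8 breaks and C7-C1 forms, and the ether chain stays on C7 throughout. C1-N6 breaks, and N6 and N2 leave as dinitrogen, `[N:6]#[N:2]`, with N6-N2 drawn triple. The other product is `CCOC[CH2:7][CH:1]=[C:8]=O`, a ketene. New in it are the C7-C1 bond and the double bond between C8 and C1: C8-C1 rises to a double bond. C1 now bears C7, C8 and its one hydrogen, while C8 bears C1 and the carbonyl oxygen.

Barriers from the reactant at its lowest located minimum, in electronic energy, in the gas phase, on geometries optimised at B3LYP-D3(BJ)/def2-SVP.

The barrier of this step: 37.2 kcal/mol at M06-2X/def2-TZVP; 32.9 kcal/mol at ωB97M-V/def2-TZVP; the move, -4.3 kcal/mol.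

Over 97 steps of the class, computed alike, that change has a median of -4.0 kcal/mol; its middle eight tenths run from -4.3 kcal/mol to -3.7 kcal/mol: this step lies at the lower edge of that span.

What to allow for on a next step of this class computed alike: 0.3 kcal/mol around the barrier at M06-2X/def2-TZVP with the class's median added, as in eight of ten or more of these steps.

This step's own sum, 33.2 kcal/mol, misses its barrier at ωB97M-V/def2-TZVP by 0.3 kcal/mol: within the allowance.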